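The ring in which the bonds change is best read from the reaction as drawn: `COC(=O)[c:2]1o[cH:8][cH:3][cH:7]1.CCOC[CH:6]=[O:9]>>CCOC[C@H:6]1[C@@:2]2(C(=O)OC)O[C@H:8]([CH:3]=[CH:7]2)[O:9]1`. The step drawn here, read from left to right, is a hetero-Diels-Alder reaction of a diene with a heterodienophile. Six reacting atoms form that ring at the transition state, which is exo: C2, C7, C3, C8, O9 and C6. What has to be known about them? In the five-membered ring of the first molecule, C2 carries the ester group, and C8 is the other carbon joined to the ring oxygen. The aldehyde supplies C6 and O9, joined by a double bond. Two bonds form: C2-C6 and C8-O9. As drawn, C6-O9 drops to a single bond. C2-C7 drops to a single bond, C3-C8 drops to a single bond, and C7-C3 rises to a double bond.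

The drawing stops there: the cost of this change has to come from elsewhere. How high does the saddle point stand, and what exactly is meant by that height? A barrier needs a stated kind of energy and a stated zero before it means anything. Here the level is ωB97M-V/def2-TZVP//B3LYP-D3(BJ)/def2-SVP in the gas phase, energies are told in electronic energy and a barrier is measured from the separated molecules, save where something else is named. On those terms the calculation gives a barrier of 22.4 kcal/mol above the separated molecules, in electronic energy at ωB97M-V/def2-TZVP//B3LYP-D3(BJ)/def2-SVP in the gas phase.

Is that the one number to carry forward, or does it shift with the kind of energy? Vibration is the thing to ask about next. Zero-point energy is the vibrational energy that a molecule keeps even in its lowest state. Counting it, the step has a barrier of 24.7 kcal/mol above the separated molecules, in electronic energy with zero-point energy at ωB97M-V/def2-TZVP//B3LYP-D3(BJ)/def2-SVP in the gas phase. What does the step cost as enthalpy? The computed figure is a barrier of 23.6 kcal/mol above the separated molecules, in enthalpy at ωB97M-V/def2-TZVP//B3LYP-D3(BJ)/def2-SVP in the gas phase. And what of free energy, the next kind on the way? Here the calculation arrives at a barrier of 39.7 kcal/mol above the separated molecules, in free energy (harmonic, 1 atm) at ωB97M-V/def2-TZVP//B3LYP-D3(BJ)/def2-SVP in the gas phase.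

A sceptic has to ask whether another treatment moves that figure. With the low modes handled differently, the step has a barrier of 39.8 kcal/mol above the separated molecules, in free energy (low modes after Grimme, 1 atm) at ωB97M-V/def2-TZVP//B3LYP-D3(BJ)/def2-SVP in the gas phase. One choice remains open: the standard state. What becomes of each free energy when that changes? The harmonic treatment gives a barrier of 37.8 kcal/mol above the separated molecules, in free energy (harmonic, 1 M) at ωB97M-V/def2-TZVP//B3LYP-D3(BJ)/def2-SVP in the gas phase. The other treatment gives a barrier of 37.9 kcal/mol above the separated molecules, in free energy (low modes after Grimme, 1 M) at ωB97M-V/def2-TZVP//B3LYP-D3(BJ)/def2-SVP in the gas phase.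

One question is left: where does the step lead once the saddle point is passed? The step has a reaction energy that comes to 7.9 kcal/mol between the minima at the two ends of the path, in electronic energy at ωB97M-V/def2-TZVP//B3LYP-D3(BJ)/def2-SVP in the gas phase. The path also has a reaction energy that comes to 14.9 kcal/mol between the minima at the two ends of the path, in electronic energy at B3LYP-D3(BJ)/def2-SVP in the gas phase.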